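Straight from the drawing: `c1cc([C@@H:1]2[C@@H:5]3[CH:6]=[CH:4][C@@H:9]([CH:8]=[CH:2]3)[CH2:3]2)co1>>[cH:4]1[cH:6][cH:5][cH:2][cH:8][cH:9]1.c1cc([CH:1]=[CH2:3])co1`. The step drawn here, read from left to right, is a retro-Diels-Alder loss of an alkene from a bicyclooctadiene to an arene.

C1 carries one hydrogen and the furan ring, attached through a ring carbon that has no bond to the furan oxygen. Next to it stands C3, a methylene carbon with two hydrogens. These two carbons make up the saturated bridge of the bicycle. C5 and C9 are the bridgeheads, each with one hydrogen; C5 is bonded to C1, and C9 to C3. The other two bridges are alkene units: C6 and C4 in one, C2 and C8 in the other. C5-C1 breaks and C9-C3 breaks. C3-C1 rises to a double bond, which is the vinyl group on the furan ring of the product, with C3 as its methylene end. The benzene ring runs C5, C6, C4, C9, C8, C2. In it, C5-C6, C5-C2, C4-C9 and C9-C8, all single in the reactant, gain double-bond character. C6-C4 and C8-C2, drawn double in the reactant, are ring bonds of that benzene.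

A barrier is counted from the reactant at its lowest located minimum; one level serves throughout, B3LYP-D3(BJ)/def2-SVP, and the energies are electronic; every structure stays as optimised in the gas phase; a solvent model changes the energy alone. This step has a barrier of 25.0 kcal/mol in the gas phase and one of 24.6 kcal/mol in a conductor-like polarizable continuum model of toluene, and the shift is -0.4 kcal/mol. Looking at all 158 counted steps of this class, the shift of the barrier has -0.4 kcal/mol as its median and -0.6 kcal/mol to -0.1 kcal/mol as the span of eight in ten; this step belongs to those counted and lies within that span. With a further step of the class in view, to get the barrier in the conductor-like model of toluene, take 0.4 kcal/mol off the one in the gas phase; the margin on that is 0.3 kcal/mol (so far does the span reach from its median); the margin is on the shift alone, not on how true the continuum model is; the margin of this class is larger than half of its median shift (0.3 kcal/mol against 0.4 kcal/mol): in eight of ten counted steps the barrier shifts the same way, by -0.6 kcal/mol at one end and -0.1 kcal/mol at the other. Put to this step, the rule gives 25.0 kcal/mol less 0.4 kcal/mol, or 24.6 kcal/mol: to the tenth the barrier computed in the conductor-like model of toluene; the barrier in the gas phase, left as it is, lies 0.4 kcal/mol from the value computed in the conductor-like model of toluene. On the same geometries the more reliable ωB97M-V/def2-TZVP gives this step a gas-phase barrier of 33.0 kcal/mol.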